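`CC[C:8](C(=O)OC)=[N+:1]=[N-:4].C[C:5]#[CH:2]`

Let us look at the board before anything else. C8, the diazo carbon, carries an ethyl group and a methyl ester group, with N1 and then N4 running on from it. Propyne has its methyl group on C5 and a hydrogen on C2. We write the step out as `CC[C:8](C(=O)OC)=[N+:1]=[N-:4].C[C:5]#[CH:2]>>CC[C@@:8]1(C(=O)OC)[N:1]=[N:4][CH:2]=[C:5]1C`.

The step drawn here, read from left to right, is a 1,3-dipolar cycloaddition of a diazo compound to an alkyne.

Reading the product, C8-C5 and N4-C2 are new bonds, and they close a five-membered ring of C8, N1, N4, C2 and C5. C8 now bears the ethyl group, the ester group, N1 and C5. Double bonds stand between N1 and N4 and between C2 and C5.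

How hard should this be? The forecaster reasoned that the ethyl and ester groups on C8 would meet the methyl group on C5 at the transition state. The forecaster reasoned that propyne would be only weakly activated. It expected a barrier above that of an alkyne carrying an electron-withdrawing group. For the overall energy, the forecaster reasoned that a triple bond and the diazo pi system would be traded for two new sigma bonds. It expected a strong release of energy, with the fully substituted C8 reducing the gain.

Before we write any energy on the board, unless the sentence names something else, read every energy as electronic energy at ωB97M-V/def2-TZVP on geometries from B3LYP-D3(BJ)/def2-SVP in the gas phase and every barrier as measured from the separated molecules. For the climb to the saddle point, the calculation gives a barrier that comes to 19.0 kcal/mol above the separated molecules, in electronic energy at ωB97M-V/def2-TZVP//B3LYP-D3(BJ)/def2-SVP in the gas phase.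

The blind forecast of 21.0 kcal/mol for the barrier in electronic energy above the separated molecules at ωB97M-V/def2-TZVP//B3LYP-D3(BJ)/def2-SVP in the gas phase turned out 2.0 kcal/mol too high, which counts as a hit.

Now we walk through the kinds of energy. Zero-point energy comes first, and with it we have a barrier that comes to 20.0 kcal/mol above the separated molecules, in electronic energy with zero-point energy at ωB97M-V/def2-TZVP//B3LYP-D3(BJ)/def2-SVP in the gas phase. Enthalpy brings a barrier that comes to 19.4 kcal/mol above the separated molecules, in enthalpy at ωB97M-V/def2-TZVP//B3LYP-D3(BJ)/def2-SVP in the gas phase.

The free energy of activation is the gap in free energy between the saddle point and the separated molecules, the quantity that enters a rate equation. The harmonic treatment reaches a barrier that comes to 31.7 kcal/mol above the separated molecules, in free energy (harmonic, 1 atm) at ωB97M-V/def2-TZVP//B3LYP-D3(BJ)/def2-SVP in the gas phase. Treating the low modes after Grimme takes us to a barrier that comes to 32.0 kcal/mol above the separated molecules, in free energy (low modes after Grimme, 1 atm) at ωB97M-V/def2-TZVP//B3LYP-D3(BJ)/def2-SVP in the gas phase. Moving the harmonic value to the other standard state gives a barrier that comes to 29.8 kcal/mol above the separated molecules, in free energy (harmonic, 1 M) at ωB97M-V/def2-TZVP//B3LYP-D3(BJ)/def2-SVP in the gas phase. With both choices made, we arrive at a barrier that comes to 30.1 kcal/mol above the separated molecules, in free energy (low modes after Grimme, 1 M) at ωB97M-V/def2-TZVP//B3LYP-D3(BJ)/def2-SVP in the gas phase.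

Next we keep the geometries and change the method. With the saddle point and the minima on both sides kept as optimised at B3LYP-D3(BJ)/def2-SVP, the barrier in electronic energy above the separated molecules in the gas phase comes to 14.8 kcal/mol at B3LYP-D3(BJ)/def2-SVP, 21.0 kcal/mol at M06-2X/def2-TZVP, 19.7 kcal/mol at ωB97X-D/6-311+G(d,p), 18.2 kcal/mol at ωB97X-D/def2-SVP and 19.0 kcal/mol at ωB97M-V/def2-TZVP. We can also read these as shifts from the geometry's own level. Going from B3LYP-D3(BJ)/def2-SVP to M06-2X/def2-TZVP//B3LYP-D3(BJ)/def2-SVP, in electronic energy in the gas phase, raises the barrier, counted from the separated molecules, by 6.2 kcal/mol. Going from B3LYP-D3(BJ)/def2-SVP to ωB97X-D/6-311+G(d,p)//B3LYP-D3(BJ)/def2-SVP, in electronic energy in the gas phase, raises the barrier, counted from the separated molecules, by 4.9 kcal/mol. Going from B3LYP-D3(BJ)/def2-SVP to ωB97X-D/def2-SVP//B3LYP-D3(BJ)/def2-SVP, in electronic energy in the gas phase, raises the barrier, counted from the separated molecules, by 3.4 kcal/mol.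

Where does the step lead? The path ends with a -38.9 kcal/mol reaction energy between the minima at the two ends of the path, in electronic energy at B3LYP-D3(BJ)/def2-SVP in the gas phase. We also have a -43.7 kcal/mol reaction energy between the minima at the two ends of the path, in electronic energy at ωB97M-V/def2-TZVP//B3LYP-D3(BJ)/def2-SVP in the gas phase. The separated molecules give a -48.5 kcal/mol reaction energy between the separate, relaxed molecules of the two sides, in electronic energy at ωB97M-V/def2-TZVP//B3LYP-D3(BJ)/def2-SVP in the gas phase.

The blind forecast of -44.0 kcal/mol for the reaction energy in electronic energy between the separate, relaxed molecules of the two sides at ωB97M-V/def2-TZVP//B3LYP-D3(BJ)/def2-SVP in the gas phase turned out 4.5 kcal/mol too high.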